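In the reactant `c1cc(O)c(cc1[C@H]1OC(=CC(=O)[C@@H]1c1c([c:2]c(oc1=O)/C=C/c1cc(OC)c(O)cc1)OC[CH:1]=[CH2:6])C)O`, the unpaired electron is drawn on C2, a ring carbon. One ring neighbour of C2 carries an oxygen, and that oxygen carries the allyl group, whose double bond joins C1 to the terminal C6. The other ring neighbour of C2 bears a carbon-carbon double bond that leads to an aryl ring. The product is `c1c(c(O)cc([C@@H]2[C@@H](c3c4OC[CH:1][CH2:6][c:2]4c(/C=C/c4ccc(O)c(OC)c4)oc3=O)C(C=C(O2)C)=O)c1)O`.

Which bonds change? C6-C2 forms, and C6-C1 becomes a single bond, with the radical centre drawn on C1 in the product. As drawn, the step is an attack of an aryl radical on an allyl group that closes a six-membered ring.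

What should this closure cost? The forecaster reasoned that a highly reactive radical on C2 would give way to an alkyl radical on C1, and that this should release much energy. It expected a long forming bond for that reason, slightly compressed by the ring constraint. The forecaster reasoned that the oxygen tether would have to bend for C6 to reach C2. That geometric price should lift the barrier above the intrinsic value for such an addition.

How long is the forming bond? The optimised transition state has C6-C2 of length 2.38 Å in the transition structure. The guess of 2.30 Å for C6-C2 turned out 0.08 Å too short. For the alkene carbons, the calculation pairs a C6-C1 distance of 1.32 Å at the reactant end of the path with C6-C1 measuring 1.34 Å in the transition structure.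

What is the barrier? The measure is gas-phase electronic energy, from the reactant-side minimum. Both geometries and energies were taken from a neural network potential named OrbMol v2. For this closure the computation returns a barrier of 4.8 kcal/mol. The blind forecast of 8.0 kcal/mol for the barrier came out 3.2 kcal/mol too high. The path was followed from one starting conformer.

Where does the step stop? The new ring carries C6-C2 at 1.51 Å at the end of the path, beside C6-C1 of length 1.49 Å in the path's last minimum. The closure comes with a reaction energy that comes to -40.9 kcal/mol from the first minimum to the last. The potential approximates ωB97M-V with def2-TZVPD.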